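What barrier and what transition state belong to the step `COC(=O)O[C:6]1=[C:10](Cl)[C:1](=[O:9])[C:5](=[O:3])[O:4]1>>COC(=O)O[C:6]([C:10](Cl)=[C:1]=[O:9])=[O:4].[C-:5]#[O+:3]`?

The forecaster reasoned that the open-chain product should be a stable, well-conjugated fragment and that carbon monoxide should be an excellent leaving fragment. The step drawn here, read from left to right, is a loss of carbon monoxide from a furan-2,3-dione to an alpha-oxoketene.

The ring has five atoms: O4, C5, C1, C10 and C6. C5 carries O3 and C1 carries O9, chlorine stands on C10, and the methyl carbonate group is attached to C6 through its oxygen. C5 is bonded to both O4 and C1, so O4-C5 and C5-C1 are the two bonds that break, and C5 leaves with O3 as carbon monoxide. In the open chain that remains, O4-C6 rises to a double bond, C1-C10 rises to a double bond and C10-C6 drops to a single bond, while in the carbon monoxide C5-O3 rises to a triple bond.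

The forecaster reasoned that such a product and such a leaving fragment should make the step accessible. It argued that the oxygen on C6 should stabilize the incipient carbonyl there. It thought that chlorine on C10 should tolerate the electron redistribution. The forecaster concluded that the barrier should lie somewhat below that of an unsubstituted ring.

The two ring bonds should not depart in step. The forecaster reasoned that C5-C1 should be weakened because it joins two carbonyl carbons. It expected the cleavage of C5-C1 to start building the ketene directly, and it expected that bond to be far advanced at the transition state. The forecaster argued that O4-C5 should keep partial ester character with O3. It expected that bond to lag in its stretching. The forecaster pictured a transition-state geometry between reactant and product, close to neither.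

For the answer, energies are given in electronic energy at ωB97M-V/def2-TZVP//B3LYP-D3(BJ)/def2-SVP in the gas phase, unless something else is named, and a barrier is counted from the reactant at its lowest located minimum. The step carries a reaction energy in electronic energy between the separate, relaxed molecules of the two sides at ωB97M-V/def2-TZVP//B3LYP-D3(BJ)/def2-SVP in the gas phase that comes to 7.3 kcal/mol. Its climb comes out as a barrier of 21.1 kcal/mol in electronic energy above the reactant at its lowest located minimum at ωB97M-V/def2-TZVP//B3LYP-D3(BJ)/def2-SVP in the gas phase. The blind forecast of 29.0 kcal/mol for the barrier in electronic energy above the reactant at its lowest located minimum at ωB97M-V/def2-TZVP//B3LYP-D3(BJ)/def2-SVP in the gas phase lies 7.9 kcal/mol over the calculated value.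

The saddle point has a single imaginary frequency of 258i cm-1, and the path runs in one stage. Next come the distances in the ring. The ring starts with O4-C5 measuring 1.40 Å at the reactant end of the path, and the saddle point has O4-C5 measuring 2.18 Å at the transition state. The forecast of 1.55 Å for O4-C5 is 0.63 Å shorter than the calculated value.

The other ring bond opens with C5-C1 measuring 1.56 Å at the reactant end of the path and reaches C5-C1 measuring 2.01 Å at the transition state. The forecast of 2.05 Å for C5-C1 is 0.04 Å longer than the calculated value and counts as a hit.

The electrons come next. By bond order is meant the Wiberg bond order in the IAO basis, by charge the IAO charge, at B3LYP-D3(BJ)/def2-SVP. The saddle point shows O4-C6 with a bond order of 1.63 at the transition state, C1-C10 with a bond order of 1.41 and C10-C6 with a bond order of 1.14. The leaving carbon monoxide unit has C5-O3 with a bond order of 2.44, and the ketene end has C1-O9 with a bond order of 1.93.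

Among the charges, the path opens with C5 with a charge of 0.48 e at the reactant end of the path and comes to C5 with a charge of 0.31 e at the transition state. The ring oxygen has O4 with a charge of -0.31 e at the reactant end of the path and then O4 with a charge of -0.42 e at the transition state.

The two breaking bonds remain. The bond order of O4-C5 at the transition state, 0.17, is smaller than that of C5-C1, 0.40. O4-C5 makes up 22% of the stretching of the two breaking bonds in the imaginary mode, and C5-C1 makes up 78% of the stretching of the two breaking bonds in the imaginary mode. Along the path C5-C1 lags behind O4-C5, with a synchronicity of 0.79 at the transition state. O4-C5 has made 82% of its change in bond order at the transition state, and C5-C1 has made 54% of its change in bond order. The forecast that O4-C5 would lag behind C5-C1 does not hold. On average the two breaking bonds stand at 68% of their change in bond order. The blind forecast that the transition state would be central does not hold: this is a late transition state.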